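The bonds to make and break can be read off `O=[C:9]=[N:2]CO.C[CH:7]=O>>C[C:7](=O)[C:9](=O)[NH:2]CO`: C9-C7 and N2-H7 are made, and C7-H7 is broken. The bonds that change in this step: a carbon-carbon bond forms, a hydrogen-nitrogen bond forms, a carbon-hydrogen bond breaks and a carbon-nitrogen double bond becomes a single bond; the members of its class, steps that start from two molecules, drawn from a public data set and recomputed here, share this pattern. In the steps of one class the same bonds change and the same ones share an atom; the members have at most 10 non-hydrogen atoms.

The isocyanate `O=[C:9]=[N:2]CO` has a central carbon, C9, double-bonded to an oxygen on one side and to N2 on the other. C9 carries no hydrogen, and neither does N2, whose remaining substituent is a hydroxymethyl group: a methylene carbon bearing a hydroxyl group. The partner is acetaldehyde, `C[CH:7]=O`. Its aldehyde carbon, C7, carries a methyl group, a doubly bonded oxygen and H7, the one hydrogen on that carbon. At the saddle point the reacting atoms C7, H7, N2 and C9 form a ring of four atoms. The product `C[C:7](=O)[C:9](=O)[NH:2]CO` is an amide with a ketone group joined directly to its carbonyl carbon. C7 now carries C9 where H7 stood, so the two carbonyl carbons are neighbours. N2 has become an amide nitrogen, bearing the former H7, C9 and the hydroxymethyl group.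

Geometries from B3LYP-D3(BJ)/def2-SVP; on them electronic energies in the gas phase, barriers from the separated molecules. This step's barrier reads 69.6 kcal/mol at M06-2X/def2-TZVP and 68.7 kcal/mol at ωB97M-V/def2-TZVP, a move by -0.9 kcal/mol. Among the 76 steps of its class computed alike the median move is -0.9 kcal/mol; between -1.6 kcal/mol and +0.5 kcal/mol lie eight of ten: this step lies inside that span. The class moves by -0.9 kcal/mol in the median, by less than its allowance; on a single step the median may help or not; for a next step computed alike expect the barrier at ωB97M-V/def2-TZVP within 1.4 kcal/mol of its barrier at M06-2X/def2-TZVP plus the class's median: in the class itself that held for eight of ten or more of the steps. Taken as it is, this step's barrier at M06-2X/def2-TZVP misses the one at ωB97M-V/def2-TZVP by 0.9 kcal/mol; the class's median added gives a sum of 68.7 kcal/mol, 0.0 kcal/mol away: within the allowance. This step is one of the 76 steps counted.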